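Student: If I only have the drawn structures of `O=CC(O)CCO`, how do I work out what happens on the way to `OC1CC1O` and `C=O`, and how high the climb is?

Tutor: Start with what sits where. With labels the reaction is `OC([CH:3]=[O:2])[CH2:7][CH2:4][OH:1]>>OC1[CH:3]([OH:2])[CH2:7]1.[O:1]=[CH2:4]`. C3 is the aldehyde carbon and carries the carbonyl oxygen O2. Next to C3 stands a carbon with a hydroxyl group, and that carbon is also joined to the methylene carbon C7. C7 is joined to a second methylene carbon, C4, which bears the hydroxyl oxygen O1 with its hydrogen H1. Now compare the two sides. C7-C3 forms, so a ring of three carbons closes. O2-H1 forms, and the carbonyl oxygen becomes a hydroxyl oxygen. C4-C7 breaks and O1-H1 breaks. C4-O1 rises to a double bond, while C3-O2 drops to a single bond. The six reacting atoms, O1, H1, O2, C3, C7 and C4, make a ring at the transition state.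

What would someone say who has only these drawings? The forecaster reasoned that the three-membered ring product should be less stable than the open chain, so the transition state should come late. The forecaster argued that a neutral hydrogen transfer tied to two changes in the carbon skeleton would have nothing to stabilise charge, so the barrier should be high. It reasoned that the hydrogen is the easiest atom to move, so O1-H1 should change before C7-C3. The forecaster concluded that the path would pass a single transition state but would run in two stages, with the hydrogen shift expected to come ahead of the skeletal change.

Now walk the path from the reactant end. Two conventions are needed for that. On energies, barriers are counted from the minimum at the reactant end of the path; unless something else is named they are given in electronic energy, in the gas phase, at B3LYP-D3(BJ)/def2-SVP. On the bonds, by bond order is meant the Wiberg bond order in the IAO basis, by charge the IAO charge.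

Look at the start of the stretch, and there at the positions of H1 between its two oxygens and of C7 between its two carbon partners. According to the calculation, 3% into the stretch of the path in which the bonds change, the electronic energy at B3LYP-D3(BJ)/def2-SVP in the gas phase stands at 30.8 kcal/mol above the minimum at the reactant end of the path; C7-C3 is 2.20 Å long (bond order 0.09), O2-H1 is 1.67 Å long (0.09), C4-C7 is 1.73 Å long (0.91), O1-H1 is 0.98 Å long (0.77).

The next thing to look for is the top of the path. The calculation places it like this: the transition state comes at 51% of the stretch of the path in which the bonds change. On its position: the blind forecast that the transition state would be late does not hold: judged by how far the bond changes have come, the transition state is central. At that place the four bonds can be set side by side, and C7-C3, O2-H1, C4-C7 and O1-H1 are about equally far along at the transition state.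

How high is that top? For the climb the calculation gives a barrier of 62.5 kcal/mol in electronic energy above the minimum at the reactant end of the path at B3LYP-D3(BJ)/def2-SVP in the gas phase. On the same geometries a second method gives a barrier of 64.9 kcal/mol in electronic energy above the minimum at the reactant end of the path at ωB97M-V/def2-TZVP//B3LYP-D3(BJ)/def2-SVP in the gas phase. On the height: the blind forecast of 55.0 kcal/mol for the barrier in electronic energy above the minimum at the reactant end of the path at B3LYP-D3(BJ)/def2-SVP in the gas phase lies 7.5 kcal/mol under the calculated value.

Go on beyond the top and ask again where H1 and C7 stand, and which carbon partner C7 now has. In the calculation, 76% into the stretch of the path in which the bonds change, the electronic energy at B3LYP-D3(BJ)/def2-SVP in the gas phase stands at 52.7 kcal/mol above the minimum at the reactant end of the path; C7-C3 is 1.67 Å long (bond order 0.78), O2-H1 is 1.00 Å long (0.71), C4-C7 is 2.29 Å long (0.15), O1-H1 is 1.55 Å long (0.15).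

Two questions remain, and both concern the way the changes are spread along the path. On the sequence of the hydrogen shift and the ring closure: the blind forecast that O1-H1 would change before C7-C3 along the path does not hold: along the path O1-H1 and C7-C3 change together. On the shape of the path as a whole: the forecast that the path would run in two stages does not hold: along the path the bonds change in one stage.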